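The two partners are `NCO` and `CC#CC`. In the first, written with labels as `O[CH2:3][NH2:1]`, carbon C3 carries a hydroxyl group, the amino nitrogen N1 and the hydrogen H3, and N1 in turn carries H1. In the second, `C[C:6]#[C:2]C`, the alkyne carbons C6 and C2 each bear one methyl group. The products are `[H]/[N:1]=[CH:3]\O` and `C/[CH:6]=[CH:2]\C`. Reading reactants against products gives the list of changes. C3-H3 breaks and H3-C2 forms. N1-H1 breaks and H1-C6 forms. C3-N1 rises to a double bond, and the triple bond C2-C6 is drawn as a double bond in the alkene. The six reacting atoms N1, H1, C6, C2, H3 and C3 close a ring of six atoms at the transition state.

From the structures alone a forecaster argued as follows. The forecaster reasoned that H3 should be hydride-like, because C3 stands between a hydroxyl group and an amino group. The forecaster thought of H1 on nitrogen as the protic hydrogen. It reasoned that the methyl groups would add electron density to the triple bond, so that the alkyne should accept a proton more readily than a hydride. The forecaster therefore expected N1-H1 to give way before H1-C6 changes, and expected this proton transfer as a whole to run ahead of the hydride shift. The forecaster argued that strong sigma bonds have to be broken in a tightly constrained cyclic arrangement without a metal, so the barrier should be demanding. The forecaster judged that the hydrogenation of the triple bond would pay for the dehydrogenation of the other partner, so that the transition state should lie midway along the bond changes. The forecaster pictured a single saddle with no intermediate, so the path should run in one stage.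

Two conventions come before the numbers. For the energies, energies are given in electronic energy at B3LYP-D3(BJ)/def2-SVP in the gas phase, unless something else is named, and a barrier is counted from the complex of the two partners. For the electronic quantities, the charges are IAO charges and the bond orders are of Wiberg's kind, in the IAO basis.

The path is now followed from the reactant end. What to look at on the way up is the position of the two hydrogens between their old and new partners: at 25% of the stretch of the path in which the bonds change the electronic energy at B3LYP-D3(BJ)/def2-SVP in the gas phase is 35.6 kcal/mol above the complex of the two partners, with H3-C2 at 1.70 Å (bond order 0.12), H1-C6 at 1.76 Å (0.10), C3-H3 at 1.11 Å (0.82), N1-H1 at 1.06 Å (0.82). The top of the climb is reached next: the transition state comes at 43% of the stretch of the path in which the bonds change. The calculation finds there a barrier in electronic energy above the complex of the two partners at B3LYP-D3(BJ)/def2-SVP in the gas phase that comes to 44.9 kcal/mol. On the same geometry the second method yields a barrier in electronic energy above the complex of the two partners at ωB97M-V/def2-TZVP//B3LYP-D3(BJ)/def2-SVP in the gas phase that comes to 53.0 kcal/mol. On the height: the blind forecast of 36.0 kcal/mol for the barrier in electronic energy above the complex of the two partners at B3LYP-D3(BJ)/def2-SVP in the gas phase was 8.9 kcal/mol too low. As for the location of the saddle point, the blind forecast that the transition state would be central holds: judged by how far the bond changes have come, the transition state is central.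

How do the two breaking bonds relate to one another? Along the path C3-H3 and N1-H1 change together. Within the transfer of H1 the sequence is a separate matter, and the blind forecast that N1-H1 would change before H1-C6 along the path stays open: the calculation does not settle it. The forecast that the path would run in one stage holds: along the path the bonds change in one stage.

What remains is the product end, where the question is how far H3 and H1 stand from C3 and N1 and what the energy has become: at 99% of the stretch of the path in which the bonds change the electronic energy at B3LYP-D3(BJ)/def2-SVP in the gas phase is 0.7 kcal/mol above the complex of the two partners, with H3-C2 at 1.09 Å (bond order 0.90), H1-C6 at 1.09 Å (0.88), C3-H3 at 1.94 Å (0.04), N1-H1 at 1.87 Å (0.05).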